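We write the step on the board: `[CH3:8][OH:1].c1ccc(/[N:7]=[CH:6]/c2cccnc2)cc1>>[CH2:8]=[O:1].c1ccc([NH:7][CH2:6]c2cccnc2)cc1`. The forecaster pictured one movement of both hydrogens in a single cyclic arrangement, with H8 expected to travel from C8 to C6 as a hydride-like atom and H1 expected to travel from O1 to N7 as a proton. The step drawn here, read from left to right, is an uncatalysed transfer of two hydrogens from an alcohol to an imine. Partner A is `[CH3:8][OH:1]`, which bears O1, H8, C8 and H1, and partner B is `[CH:6](=[N:7]\c1ccccc1)/c1cccnc1`, which bears C6 and N7.

Let us read the drawing before we go on. C8 carries O1 and H8, and H1 sits on O1. C6 is doubly bonded to N7, C6 bears a pyridyl ring, and N7 bears a phenyl ring. Two bonds form, H8-C6 and H1-N7, and two bonds break, H8-C8 and O1-H1. On the right of the arrow, C8-O1 rises to a double bond and C6-N7 drops to a single bond.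

The forecaster reasoned that the pyridyl ring should make C6 more receptive to the incoming hydride. It reasoned that the phenyl ring should leave N7 a modest base for H1. The forecaster thought that partner A would be a weak source of hydride. The forecaster argued that the step would gain little from the energy of its products. It concluded that both hydrogens would have to sit in mid-transfer at once in a largely nonpolar arrangement, and that this would set the height of the barrier. The forecaster reasoned that a mildly uphill step should leave the distances from H8 to C8 and C6 close to equal, with H8-C8 slightly the shorter. The forecaster judged that the transition state would be central.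

Now we turn to the calculation. Barriers are counted from the complex of the two partners; unless something else is named they are given in free energy (harmonic, 1 atm), in the gas phase, at ωB97M-V/def2-TZVP//B3LYP-D3(BJ)/def2-SVP. Between the two ends of the path stands a -0.1 kcal/mol reaction energy in free energy (harmonic, 1 atm) between the minima at the two ends of the path at ωB97M-V/def2-TZVP//B3LYP-D3(BJ)/def2-SVP in the gas phase. How high is the pass? With the saddle point and the minima on both sides kept as optimised at B3LYP-D3(BJ)/def2-SVP, the barrier in free energy (harmonic, 1 atm) above the complex of the two partners in the gas phase comes to 32.4 kcal/mol at B3LYP-D3(BJ)/def2-SVP, 33.9 kcal/mol at B3LYP-D3(BJ)/6-31G(d), 37.4 kcal/mol at M06-2X/6-311+G(d,p), 38.2 kcal/mol at M06-2X/6-31G(d) and 36.6 kcal/mol at ωB97M-V/def2-TZVP. The blind forecast of 39.0 kcal/mol for the barrier in free energy (harmonic, 1 atm) above the complex of the two partners at ωB97M-V/def2-TZVP//B3LYP-D3(BJ)/def2-SVP in the gas phase lies 2.4 kcal/mol over the calculated value.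

We also ask what a continuum medium around the molecules does to this climb. Going from the gas phase to the SMD (solvation model based on density) continuum model of acetonitrile at B3LYP-D3(BJ)/def2-SVP, in electronic energy, raises the barrier, counted from the separated molecules, by 1.3 kcal/mol. Going from the gas phase to the SMD (solvation model based on density) continuum model of toluene at B3LYP-D3(BJ)/def2-SVP, in electronic energy, moves the barrier, counted from the separated molecules, by 0.9 kcal/mol, which counts as about the same.

Next, a look at the frontier orbitals of the separate partners. Partner A brings the HOMO of partner A at -7.3 eV at B3LYP-D3(BJ)/def2-SVP, and partner B brings the LUMO of partner B at -2.1 eV at B3LYP-D3(BJ)/def2-SVP. The gap from the HOMO of partner A to the LUMO of partner B at B3LYP-D3(BJ)/def2-SVP, 5.2 eV, is smaller than the gap from the HOMO of partner B to the LUMO of partner A at B3LYP-D3(BJ)/def2-SVP, 7.7 eV.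

We go back to the saddle point and take the hydrogen that moves between the two carbons. On the side of partner B, the optimised structure has H8-C6 measuring 1.51 Å at the transition state, and the forecast of 1.42 Å for H8-C6 is 0.09 Å shorter than the calculated value and counts as a hit. On the side of partner A, the path opens with H8-C8 measuring 1.11 Å at the reactant end of the path. The saddle point then has H8-C8 measuring 1.29 Å at the transition state; the forecast of 1.36 Å for H8-C8 is 0.07 Å longer than the calculated value and counts as a hit. The hydrogen between the two heteroatoms comes next, where the computed path runs from O1-H1 measuring 0.98 Å at the reactant end of the path to H1-N7 measuring 1.02 Å at the product end of the path. At the saddle point it sits with O1-H1 measuring 1.45 Å at the transition state and H1-N7 measuring 1.10 Å.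

Now the electrons. By bond order is meant the Wiberg bond order in the IAO basis, by charge the IAO charge, at B3LYP-D3(BJ)/def2-SVP. The carbon of partner A is worth a glance: we find -0.16 e on C8 at the reactant end of the path and -0.04 e on C8 at the transition state. Its oxygen shows -0.56 e on O1 at the reactant end of the path and -0.52 e on O1 at the transition state.

How far has each bond come at the saddle point? The bond order of H8-C8 at the transition state, 0.56, is larger than that of O1-H1, 0.23. The bond order of H1-N7 at the transition state, 0.66, is larger than that of H8-C6, 0.35. Turning these into progress, H8-C6 has made 37% of its change in bond order at the transition state, and H8-C8 has made 41% of its change in bond order. On the oxygen and nitrogen side, O1-H1 has made 75% of its change in bond order, and H1-N7 has made 74% of its change in bond order. The forecaster expected both hydrogens to sit in mid-transfer at once, but H1 is further along than that, and well ahead of H8. On average the four forming and breaking bonds stand at 57% of their change in bond order. The blind forecast that the transition state would be central holds: the saddle point is central.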